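Which bonds form and which break in the step `O=[c:3]1[o:9][n:2][c:4](-[c:8]2ccc(F)cc2)[o:7]1>>O=[C:3]=[O:9].Fc1cc[c:8]([N:2]=[C:4]=[O:7])cc1`? C3 bears a carbonyl oxygen, C4 bears a para-fluorophenyl group through its ring carbon C8, and the fluorine stands para to C8. The reactant `O=[c:3]1[o:9][n:2][c:4](-[c:8]2ccc(F)cc2)[o:7]1` is a five-membered ring of two carbons, two oxygens and one nitrogen. In that ring, O9 links N2 to C3, and O7 links C3 to C4. As drawn, from left to right, this step is a loss of carbon dioxide from a dioxazolone to an isocyanate (the Lossen type).

The product side holds two separate molecules. `O=[C:3]=[O:9]` is carbon dioxide; it takes up C3, its carbonyl oxygen and O9. `[O:7]=[C:4]=[N:2][c:8]1ccc(F)cc1` is the isocyanate, and it takes up N2, C4, O7 and the whole para-fluorophenyl group. Three bonds break. N2-O9 breaks and C3-O7 breaks, which divides the ring in two places and parts the C3 unit from the C4 unit. C8-C4 breaks as well, and one new bond, C8-N2, forms in the same step: the para-fluorophenyl group stands on C4 on the reactant side and on N2 on the product side. C8 is the one reacting atom of the benzene ring; the fluorine is bonded to none of the reacting atoms. C4-O7 rises to a double bond, and O9-C3 rises to a double bond.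

Throughout this class one molecule becomes two; the two reaction energies told here are taken between the separate, relaxed molecules of the two sides, as the product side's energy less the reactant side's; the level is B3LYP-D3(BJ)/def2-SVP in the gas phase, for geometries and harmonic frequencies too. For this step the calculation gives a reaction energy of -40.4 kcal/mol in electronic energy and of -43.1 kcal/mol with zero-point energy: its correction is -2.7 kcal/mol. Splitting one molecule into two turns some vibrations into free motion; each vibration holds zero-point energy even at absolute zero, and the product side carries less of that energy. Class aside, over 8,144 computed steps in which one molecule becomes two, none larger than 24 non-hydrogen atoms, the corrections centre on a median of -3.8 kcal/mol, with four in five between -5.0 kcal/mol and -2.4 kcal/mol; so a step of no known class is estimated by its electronic reaction energy less 3.8 kcal/mol, with 1.4 kcal/mol as the margin. In this one class 256 steps are counted: median correction -2.6 kcal/mol, four fifths of them between -2.8 kcal/mol and -2.5 kcal/mol; this step's own correction lies inside that range. The class's rule gives a further step's reaction energy with zero-point energy as its electronic reaction energy less 2.6 kcal/mol, give or take 0.2 kcal/mol (how far that range reaches from its median); such a margin covers the correction alone and says nothing of how accurate either reaction energy is. On this step, by the count of molecules alone, -40.4 kcal/mol less 3.8 kcal/mol gives -44.2 kcal/mol, 1.1 kcal/mol from the computed -43.1 kcal/mol: inside the count's margin of 1.4 kcal/mol. With the class known, -40.4 kcal/mol less 2.6 kcal/mol comes to -43.0 kcal/mol, which leaves 0.1 kcal/mol to the computed -43.1 kcal/mol, inside the class's margin of 0.2 kcal/mol; the nearer estimate is the class's.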